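In `c1c[n:2][c:8]([N:5]=[N+:9]=[N-:4])cc1C1CCCC1`, the atoms that react sit side by side on a pyridine ring: the ring nitrogen N2 carries no substituent, and the adjacent ring carbon C8 carries the azido group. That group is a chain of three nitrogen atoms, running from N5, which is bonded to C8, through the central N9 to the terminal N4. As drawn, N9 bears a formal positive charge and N4 a formal negative charge, and the molecule as a whole is neutral. The other ring neighbour of N2 is a carbon bearing hydrogen, and so is the other ring neighbour of C8. The cyclopentyl group stands on the ring carbon opposite N2. One hydrogen-bearing ring carbon separates that position from C8, and the cyclopentyl group is bonded to none of the reacting atoms.

In this step the end of the chain reaches the ring nitrogen: N2-N4 forms, and C8-N5 gains double-bond character. No atom enters or leaves, and reactant and product are isomers. The product is `c1c[n:2]2[n:4][n:9][n:5][c:8]2cc1C1CCCC1`. It has two fused rings, one five-membered and one six-membered, which share a carbon-nitrogen edge. The new ring runs from N2 through N4, N9 and N5 to C8 and back to N2, and C8 is its one carbon atom. N2 now has three bonds, each to a ring atom, and C8 has no substituent outside the rings. The former azido group has become part of the new ring. The drawn product carries no formal charges. The cyclopentyl group remains on the same carbon of the six-membered ring, opposite N2 and outside the new ring, and the ring carbons bearing hydrogen keep their hydrogens.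

57 reactions that we have computed ourselves make up a card of this reaction's class: each, as drawn, an azide-tetrazole ring closure, each with a path that joins its two ends; all of them start from a 2-azidopyridine with a group at position 4. The level is ωB97M-V/def2-TZVP//B3LYP-D3(BJ)/def2-SVP in the gas phase, the energies are electronic, and a barrier counts from the minimum at the reactant end of the path. From 19.7 kcal/mol to 20.4 kcal/mol run the middle eight tenths of the card's barriers; the median of all is 20.1 kcal/mol. The card's test on itself: each member is left out in turn and given the median of the others; the mean absolute error is 0.2 kcal/mol, and 100% of the estimates lie within two kcal/mol. Left out in its turn, this reaction is given 20.1 kcal/mol. Calculated, the barrier is 19.8 kcal/mol. That lies at the lower edge of the span of the card's middle eight tenths. The estimate came out 0.3 kcal/mol too high, a miss about as large as the card's mean error of 0.2 kcal/mol. At the saddle point, for N2-N4 eight of ten of the card's reactions have 1.97 Å to 1.99 Å, the card estimates 1.98 Å, and the calculation gives 1.99 Å. By how far its bonds have changed, this is an early transition state.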